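A: In `Br[C:4](/[CH:1]=[CH:9]/CCCC[CH:2]=[CH2:8])=[CH2:7]>>Br[C:4]1=[CH:1][C@@H:9]2CCCC[C@@H:2]2[CH2:8][CH2:7]1`, two bonds have to be made: C9-C2 and C7-C8.

B: What has to give way for them?

A: C9-C1, C4-C7 and C2-C8 each drop to a single bond, and C1-C4 rises to a double bond. C7 and C8 are terminal methylene carbons, four methylene groups link C9 to C2, and the bromine stays on C4.

B: And the product as drawn?

A: Two six-membered rings that share one bond, with a single double bond left, and that double bond carries the bromine.

A: As drawn, from left to right, this step is an intramolecular Diels-Alder reaction.

B: Then the open questions concern its barrier. How high is it? From which point is it counted? Does the number move with the level of theory, and does it move with the medium?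

A: The convention comes first. What follows is electronic energy at ωB97M-V/def2-TZVP on geometries from B3LYP-D3(BJ)/def2-SVP in the gas phase, with each barrier counted from the reactant at its lowest located minimum, wherever nothing else is named.

B: And the height on that count?

A: The saddle point carries a barrier that comes to 28.4 kcal/mol above the reactant at its lowest located minimum, in electronic energy at ωB97M-V/def2-TZVP//B3LYP-D3(BJ)/def2-SVP in the gas phase.

B: Does the count have a second starting point?

A: Yes, the minimum at the reactant end of the path is a starting point of its own. The same saddle point then carries a barrier that comes to 26.4 kcal/mol above the minimum at the reactant end of the path, in electronic energy at ωB97M-V/def2-TZVP//B3LYP-D3(BJ)/def2-SVP in the gas phase.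

B: Same geometries, other levels: what does each give?

A: Keeping the structures of the saddle point and of the minima on both sides as B3LYP-D3(BJ)/def2-SVP gave them, the barrier in electronic energy above the reactant at its lowest located minimum in the gas phase is 22.6 kcal/mol at B3LYP-D3(BJ)/def2-SVP, 22.1 kcal/mol at B3LYP-D3(BJ)/6-31G(d), 24.5 kcal/mol at M06-2X/6-31G(d), 26.0 kcal/mol at ωB97X-D/def2-SVP and 28.4 kcal/mol at ωB97M-V/def2-TZVP.

B: And each shift against the level that made those geometries?

A: With B3LYP-D3(BJ)/def2-SVP as the reference, B3LYP-D3(BJ)/6-31G(d)//B3LYP-D3(BJ)/def2-SVP moves the barrier, counted from the reactant at its lowest located minimum, by no more than 0.5 kcal/mol, in electronic energy in the gas phase: the two values count as about the same. Next, with B3LYP-D3(BJ)/def2-SVP as the reference, M06-2X/6-31G(d)//B3LYP-D3(BJ)/def2-SVP gives a barrier, counted from the reactant at its lowest located minimum, that is 1.9 kcal/mol higher, in electronic energy in the gas phase. Then, with B3LYP-D3(BJ)/def2-SVP as the reference, ωB97X-D/def2-SVP//B3LYP-D3(BJ)/def2-SVP gives a barrier, counted from the reactant at its lowest located minimum, that is 3.4 kcal/mol higher, in electronic energy in the gas phase.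

B: What happens when a continuum medium replaces the gas phase?

A: Going from the gas phase to a conductor-like polarizable continuum model of toluene at B3LYP-D3(BJ)/def2-SVP, in electronic energy, moves the barrier, counted from the reactant at its lowest located minimum, by 0.2 kcal/mol: the two values count as about the same. Next, going from the gas phase to the SMD (solvation model based on density) continuum model of toluene at B3LYP-D3(BJ)/def2-SVP, in electronic energy, moves the barrier, counted from the reactant at its lowest located minimum, by 0.2 kcal/mol: the two values count as about the same. Then, going from the gas phase to a conductor-like polarizable continuum model of acetonitrile at B3LYP-D3(BJ)/def2-SVP, in electronic energy, moves the barrier, counted from the reactant at its lowest located minimum, by 0.3 kcal/mol: the two values count as about the same. Lastly, going from the gas phase to the SMD (solvation model based on density) continuum model of acetonitrile at B3LYP-D3(BJ)/def2-SVP, in electronic energy, moves the barrier, counted from the reactant at its lowest located minimum, by 0.3 kcal/mol: the two values count as about the same.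

B: Where does the step lead?

A: The path shows a -40.0 kcal/mol reaction energy between the minima at the two ends of the path, in electronic energy at B3LYP-D3(BJ)/def2-SVP in the gas phase. The step ends in a -42.2 kcal/mol reaction energy between the minima at the two ends of the path, in electronic energy at ωB97M-V/def2-TZVP//B3LYP-D3(BJ)/def2-SVP in the gas phase.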